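`[c:4]1([NH:3][C:1](=[O:7])[CH2:5][CH2:2]c2c(Cl)c(cc(c2C(=O)OC)O)O)cccnc1`

Look first at what sits on either side of C1-N3. On the carbon side you have O7 of the carbonyl group and C5, a methylene of the chain. C5 is bonded to C2, the second methylene, and C2 carries the benzene ring with its chlorine, its ester and its hydroxyl groups. On the nitrogen side you have H3 and C4, a carbon of the pyridine ring.

`[c:4]1([NH:3][C:1](=[O:7])[CH2:5][CH2:2]c2c(Cl)c(cc(c2C(=O)OC)O)O)cccnc1`

Read the moving part off the drawing: it is C1-N3, and O7, H3 and C4 are the atoms you follow around it.

No bond forms or breaks: this is a turn about the bond from carbon to nitrogen of an N-aryl amide.

Where do the numbers come from? Both energies and geometries are those of OrbMol v2, which is a neural network potential.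

The forecaster saw only the drawing and the motion, and noted that with H3 on the oxygen side the pyridine ring sat beside the chain methylene, a less favoured cis-type amide that the turn carried to the usual arrangement with C4 near O7. A barrier counted from this higher-energy end had to be smaller than the one for the reverse direction. An ordinary secondary amide served as the reference, and the electron-poor pyridine ring, drawing on the nitrogen lone pair, was thought to weaken donation to the carbonyl and lower the barrier further. The forecaster also judged that the flexible tether might let the pyridine fold against the chlorinated ring, and that losing this contact on the way over added a little back. The hydroxyl and ester groups seemed too far from H3 to hold it. At the transition state the forecaster pictured the lone pair perpendicular to the carbonyl system and the nitrogen pyramidal, with resonance lost and C1-N3 stretched toward an amine bond, though kept a bit short by the aryl group.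

Counting starts at the starting minimum, in gas-phase electronic energy, except where stated.

What does the climb cost? The calculation finds a saddle point 15.8 kcal/mol above the start in electronic energy, and it gives a barrier of 14.9 kcal/mol in free energy at 298 K, low modes treated after Grimme.

The barrier comes from one initial conformer.

The guess for the barrier in electronic energy, 13.5 kcal/mol, ended up 2.3 kcal/mol too low.

The potential imitates ωB97M-V/def2-TZVPD.

Where does the turn end? The end lies at -0.8 kcal/mol in electronic energy against the start, which counts as level, and in free energy at 298 K the end lies at -0.9 kcal/mol against the start.

Now follow the atoms. H3 and C4 trade places: H3 is on the side of O7 before the turn, C4 after the turn. The torsion O7-C1-N3-H3 runs from about -5° through 72° at the saddle point to about -170°, and the torsion O7-C1-N3-C4 is about -170° before the turn, -56° at the saddle and about -15° after the turn. At the saddle point H3 and C4 straddle the carbonyl plane and lean toward O7.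

What happens to the axis itself? At the transition state C1-N3 stands at 1.45 Å; it is 1.37 Å before the turn and 1.37 Å after the turn. For the axis at the transition state the forecast stood at 1.43 Å, 0.02 Å too short.

And the nitrogen? The angle sum at N3 moves from 358° through about 340° at the transition state to 356°.

Only one of the two paths over the top was calculated.

Turn next to the carbonyl carbon. C1-O7 runs from 1.22 Å before the turn to 1.20 Å in the transition structure and to 1.22 Å after the turn, and C1-C5 keeps the value 1.51 Å from start to end.

Does the motion stay on one bond? C5-C1 turns as well on the way, and N3-C4 turns as well on the way. At the saddle point the torsion angle C2-C5-C1-O7 comes to 24°; it is about 70° before the turn and about 75° after the turn.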